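The forecaster could see the structures, the bonds that change, the level and the medium, and it could see none of the calculation's numbers. The reaction as drawn is `c1ccc(cc1)CCC[N:3]1[C@@H](C)CN([C@H](C)C1)c1cc(O)ccc1.C([CH2:9][Br:7])=C>>C=C[CH2:9][N@@+:3]1(CCCc2ccccc2)C[C@@H](C)N(c2cccc(O)c2)C[C@@H]1C.[Br-:7]`. What happens here is an SN2 attack on an alkyl halide by a tertiary amine. The substrate has two ring nitrogens: N3 carries the phenylpropyl chain, and the other carries the hydroxyphenyl ring. The ring also bears two methyl groups, one of them on a carbon beside N3. In the allyl bromide, C9 is the methylene carbon that holds Br7. Two bonds change: N3-C9 forms and C9-Br7 breaks. The product has a positive charge on N3, next to a bromide anion.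

The forecaster reasoned that charge separation in the gas phase must be paid for through electrostatic attraction alone. It thought that the vinyl group and a good leaving group should help. It argued that the methyl group beside N3 and the flexible chain should hinder the approach. It also expected attraction between the large substrate and the allyl bromide to offset part of the cost. The forecaster concluded that these helps should bring the barrier below the plain price of separating charge. For the transition state it expected a clearly stretched C9-Br7 bond. It also expected N3-C9 to stay somewhat longer than a finished bond, and it reasoned that the methyl group and chain should keep that bond from closing further.

Now the calculation. Both energies and geometries were obtained with OrbMol v2 (a neural network potential). Values are gas-phase electronic energy, counted from the isolated molecules, save where noted. This substitution needs a barrier that comes to 19.1 kcal/mol. The blind forecast of 14.0 kcal/mol for the barrier was 5.1 kcal/mol too low. The path was followed from a single starting conformer.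

Next, the shape around the reacting carbon. The geometry at C9 shows an angle N3-C9-Br7 of 162° in the transition state. GFN2-xTB yielded the Wiberg bond orders and the charges. The two changing bonds come with an N3-C9 bond order of 0.36 at the saddle point and a C9-Br7 bond order of 0.43. Between the two partners, the substrate has given up charge at the transition state, and the allyl bromide has taken up charge at the saddle point.

For the bromine, the optimised structures give C9-Br7 at 1.96 Å at the path's reactant end and C9-Br7 measuring 2.58 Å in the transition state. The guess of 2.50 Å for C9-Br7 was 0.08 Å too short. For the nitrogen, they give N3-C9 measuring 1.52 Å at the product end of the path and N3-C9 measuring 1.99 Å at the saddle. The forecast of 2.10 Å for N3-C9 proved 0.11 Å too long. The potential approximates ωB97M-V with def2-TZVPD.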